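Exam question: in the step `CO[B:2](OC)[CH2:4]/[CH:7]=[CH:8]/Cl.C=C[CH:3]=[O:6]>>C=C[C@@H:3]([C@H:8](Cl)[CH:7]=[CH2:4])[O:6][B:2](OC)OC`, which bonds have to be made and broken, and what does the calculation give for its barrier? The step drawn here, read from left to right, is an allylboration of an aldehyde.

Two bonds have to be made, C8-C3 and B2-O6, and one has to be broken, C4-B2. Three further bonds change order in the same step: C7-C4 rises to a double bond, C8-C7 drops to a single bond and O6-C3 drops to a single bond.

The boron compound is `CO[B:2](OC)[CH2:4]/[CH:7]=[CH:8]/Cl`. B2 carries two methoxy groups and the methylene carbon C4. C4 is bonded to C7, and C7 is joined by a double bond to C8, which bears a chlorine atom and a hydrogen. Across that double bond, the chlorine and C4 stand trans as drawn. The other molecule is propenal, `C=C[CH:3]=[O:6]`. C3 is its carbonyl carbon, doubly bonded to O6, and it bears a hydrogen and a vinyl group. The vinyl group on C3, the two methoxy groups on B2 and the chlorine on C8 all stay in place.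

C8, the chlorine-bearing end of the chain, is the carbon that binds C3. C4, the end that held boron, becomes the methylene end of a new double bond. At the saddle point the reacting atoms form a ring of six atoms in a chair shape, running B2, O6, C3, C8, C7, C4 and back to B2.

New in the product are the carbon-carbon bond C8-C3 and the boron-oxygen bond B2-O6. C3 now bears oxygen and C8 keeps its chlorine beside a new vinyl group, with both carbons stereocentres as drawn, and boron bears three oxygens.

On geometries from B3LYP-D3(BJ)/def2-SVP throughout: electronic energies in the gas phase, with barriers from the complex of the two partners. At B3LYP-D3(BJ)/def2-SVP the saddle point lies 1.7 kcal/mol below the separated molecules and above the complex to which they first bind, 11.6 kcal/mol below them: the barriers here count from that complex. One caution: in a basis of this size each partner borrows the other's basis functions once the two are close, which lowers the complex and the transition state by a few kcal/mol against the separated molecules (basis-set superposition). Between B3LYP-D3(BJ)/def2-SVP and ωB97M-V/def2-TZVP this step's barrier moves by +4.2 kcal/mol: from 9.9 kcal/mol to 14.1 kcal/mol. For that change the class's median is +3.5 kcal/mol over 112 steps computed alike; eight of ten lie between +2.6 kcal/mol and +4.8 kcal/mol; this step lies inside that span. In eight of ten or more of these steps the class's median, added to the barrier at B3LYP-D3(BJ)/def2-SVP, gave the barrier at ωB97M-V/def2-TZVP to within 1.3 kcal/mol: on a next step of the class computed alike allow for that much. This step's own sum, 13.4 kcal/mol, misses its barrier at ωB97M-V/def2-TZVP by 0.7 kcal/mol: within the allowance; without the median added the miss is 4.2 kcal/mol; this step is itself among the 112 steps counted.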